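Before any numbers, a synthetic chemist looks at what hangs on the atoms that matter. The drawing to start from is `C[C:3]#[N+:8][N-:1]/[CH:9]=[N:2]/c1cccc([N+](=O)[O-])c1>>C[c:3]1[n:8][n:1][cH:9][n:2]1-c1cccc([N+](=O)[O-])c1`. On the left, C3 carries a methyl group and is drawn triply bonded to N8, which bears a formal plus charge. N8 is joined to N1, which bears a formal minus charge. N1 is bonded to C9, a carbon whose only substituent is one hydrogen, and C9 is drawn double to N2. N2 carries the nitrophenyl ring. The open chain therefore has a carbon with a methyl group at one end and a nitrogen with an aryl ring at the other.

Comparing the two sides, C3-N2 is the one bond that forms, and it joins the two ends of the chain. N1-C9 gains double-bond character, and C3-N8 is drawn triple on the left only. The formal charges on N8 and N1 are gone on the right. The product has a five-membered ring, with the methyl group and the nitrophenyl ring carried along as substituents.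

The step drawn here, read from left to right, is a ring closure of an N-imidoyl nitrile imine to a 4H-1,2,4-triazole.

Two things are open. How high is the barrier to this closure? And how much does that figure move when the same structures are handed to other methods?

To fix what the energies mean, the level is ωB97M-V/def2-TZVP//B3LYP-D3(BJ)/def2-SVP in the gas phase, the energies are given in electronic energy and a barrier is counted from the minimum at the reactant end of the path, unless something else is named. The calculation gives the ring closure a 5.0 kcal/mol barrier at ωB97M-V/def2-TZVP//B3LYP-D3(BJ)/def2-SVP in the gas phase, in electronic energy, above the minimum at the reactant end of the path.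

Now for the same geometries at other levels. The barrier in electronic energy above the minimum at the reactant end of the path in the gas phase, always with the saddle point and the minima on both sides as optimised at B3LYP-D3(BJ)/def2-SVP, comes to 6.3 kcal/mol at B3LYP-D3(BJ)/def2-SVP, 5.2 kcal/mol at B3LYP-D3(BJ)/6-31G(d), 7.4 kcal/mol at M06-2X/def2-TZVP, 5.7 kcal/mol at ωB97X-D/6-311+G(d,p) and 5.0 kcal/mol at ωB97M-V/def2-TZVP.

Each of these values can also be read against the level that supplied the geometries. Going from B3LYP-D3(BJ)/def2-SVP to B3LYP-D3(BJ)/6-31G(d)//B3LYP-D3(BJ)/def2-SVP, in electronic energy in the gas phase, lowers the barrier, counted from the minimum at the reactant end of the path, by 1.1 kcal/mol. Next, going from B3LYP-D3(BJ)/def2-SVP to M06-2X/def2-TZVP//B3LYP-D3(BJ)/def2-SVP, in electronic energy in the gas phase, raises the barrier, counted from the minimum at the reactant end of the path, by 1.1 kcal/mol. Last, going from B3LYP-D3(BJ)/def2-SVP to ωB97X-D/6-311+G(d,p)//B3LYP-D3(BJ)/def2-SVP, in electronic energy in the gas phase, moves the barrier, counted from the minimum at the reactant end of the path, by 0.6 kcal/mol: the two values count as about the same.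

That leaves the question of where the step ends up, with the ring made and the formal charges of the chain gone. The step shows a -45.8 kcal/mol reaction energy at B3LYP-D3(BJ)/def2-SVP in the gas phase, in electronic energy, between the minima at the two ends of the path. The ring closure has a -53.5 kcal/mol reaction energy at ωB97M-V/def2-TZVP//B3LYP-D3(BJ)/def2-SVP in the gas phase, in electronic energy, between the minima at the two ends of the path.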